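`FC(F)(F)c1ccc([N:4]=[N+:6]=[N-:8])cc1.C1CC1[CH:9]=[CH2:3]>>FC(F)(F)c1ccc([N:4]2[N:6]=[N:8][CH2:3][C@@H:9]2C2CC2)cc1`

`C[Si](C)(C)[N:4]=[N+:6]=[N-:8].C1CC1[CH:9]=[CH2:3]>>C[Si](C)(C)[N:4]1[N:6]=[N:8][CH2:3][C@H:9]1C1CC1`

The pair shown is made of two reactions of a single class: from left to right as drawn, a 1,3-dipolar cycloaddition of an azide to an alkene each time.

Both reactions start from the same alkene, in which C9 carries a cyclopropyl ring and C3 is the terminal methylene carbon. In both, this alkene stands beside an azide whose three nitrogens run N4, N6, N8, with a formal positive charge on N6 and a formal negative charge on N8. The left-hand side of each reaction is therefore two separate molecules. The right-hand side is one molecule, which contains a new five-membered ring running N4, N6, N8, C3, C9 and back to N4. Two bonds form, the same two in both reactions: N4-C9 and N8-C3. The double bond C9-C3 drops to a single bond, and N4-N6 drops to a single bond as well. The formal charges on N6 and N8 are gone on the right-hand side. The one group that is changed is the substituent on N4. In the 4-(trifluoromethyl)phenyl member, N4 is bonded to a carbon of the benzene ring, and the trifluoromethyl group stands on the ring carbon opposite that one. In the trimethylsilyl member, N4 is bonded to a silicon atom carrying three methyl groups. On both sides of each reaction the group sits directly on N4, an atom whose bonds change; N6 and C9 are bonded to N4 on the right-hand side, and N8 and C3 lie further off.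

A reaction energy is, for both members, the difference between the separate, relaxed molecules of the two sides, left-hand side subtracted from right-hand side; two reaction energies within 1.0 kcal/mol of each other are too close to call; otherwise the more negative one is named as the lower; the level B3LYP-D3(BJ)/def2-SVP and the gas phase are common to the four reaction energies; reactants and products keep the structures optimised at B3LYP-D3(BJ)/def2-SVP, where their harmonic frequencies are computed as well; free energy is meant at 298.15 K, with each molecule as an ideal gas at 1 atm; a product that is one molecule has less free motion than the two reactants had, and only the free energy counts that loss of entropy. Taken in electronic energy, the reaction energy is -29.5 kcal/mol in the 4-(trifluoromethyl)phenyl member's case and -22.8 kcal/mol in the trimethylsilyl member's; the difference comes to 6.7 kcal/mol, and the lower value belongs to the 4-(trifluoromethyl)phenyl member. For the reaction energy in free energy the calculation returns -11.3 kcal/mol for the 4-(trifluoromethyl)phenyl member and -4.8 kcal/mol for the trimethylsilyl member; the two differ by 6.5 kcal/mol, with the 4-(trifluoromethyl)phenyl member the lower. On paper, the trimethylsilyl member's reaction forwards and the 4-(trifluoromethyl)phenyl member's backwards add up to an exchange, whose energy is the trimethylsilyl member's reaction energy less the 4-(trifluoromethyl)phenyl member's. The step from electronic energy to free energy changes the reaction energy of the 4-(trifluoromethyl)phenyl member by +18.2 kcal/mol and that of the trimethylsilyl member by +18.0 kcal/mol; with its sign, the difference is +6.7 kcal/mol before and +6.5 kcal/mol after the change, 0.2 kcal/mol apart. The count for this class covers 490 pairs built from 505 reactions: one reaction energy shifts by 17.6 kcal/mol and a pair's difference by 0.4 kcal/mol (median sizes); in eight pairs out of ten the difference changes by 0.7 kcal/mol at most; a lower member is named in electronic energy in 350 pairs; in free energy that member stays lower in 320, gives way in 1, and the call is too close in 29; that count includes this pair. In the case of one more pair from this class, take the difference in free energy to be its value in electronic energy: within 0.7 kcal/mol of that value eight times out of ten; the ranking is kept in 320 of 350 ranked pairs; one reaction energy alone shifts by 17.6 kcal/mol in the median, at least double the 0.4 kcal/mol of a difference; what is measured is the change of the kind of energy, not the error of the harmonic treatment. Held against that rule, this pair's difference changes by 0.2 kcal/mol, within the rule's 0.7 kcal/mol; the ranking is the same both times: the 4-(trifluoromethyl)phenyl member lies lower in electronic energy and in free energy.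

How often such an estimate holds was counted on some computed cases of the class; for further cases it may hold less often.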